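The forecaster could see the structures of the reactants and the list of bonds that change, and it could see no computed number. The step as drawn is `CCNC(=O)c1cc(-c2sc(-c3cccnc3)nc2[C@@H]2CCCC[N@@H+:11]2[C@@:2](Oc2ccccc2)(OC(C)(C)C)[O-:3])n[nH]1.c1[c:4]([nH:9]ccc1)=[O:5]>>CCNC(c1cc(n[nH]1)-c1c([C@@H]2CCCC[N:11]2[C@@:2](OC(C)(C)C)([OH:3])Oc2ccccc2)nc(s1)-c1cnccc1)=O.[c:4]1(cccc[n:9]1)[OH:5]`. What happens here is a proton relay by way of 2-pyridone that turns a zwitterionic tetrahedral adduct into the neutral form.

In the substrate, N11 belongs to a saturated six-membered ring, bears H11 and carries a positive charge. C2 is bonded to N11 and bears a phenoxy group, a tert-butoxy group and O3, which carries a negative charge. In the pyridone, H9 is on the ring nitrogen N9, and O5 is double-bonded to C4. In the products, the former H9 is on O3, the former H11 is on O5, and neither formal charge remains. Two bonds form, O3-H9 and H11-O5, and two break, N11-H11 and N9-H9.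

The forecaster reasoned that the charged adduct should be poorly stabilised in the gas phase. It reasoned that neutralising the two charges should release a lot of energy, and that the transition state should therefore come early. The forecaster expected a tightly bound reactant minimum. It thought the remaining cost should lie mainly in adjusting the geometry around the ring and the two alkoxy-type groups on C2. The forecaster concluded that these costs should fix the barrier.

For the bonds to hydrogen, the forecaster expected the transfer of H9 to run ahead because O3 should be the strongest base present. It reasoned that N9-H9 should be stretched in the reactant minimum and clearly elongated at the saddle point. The forecaster expected the transfer of H11 to be less advanced, since O5 should become a good base only once the pyridone began to lose H9. It judged that N11-H11 should be only modestly stretched.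

The origin of both geometries and energies is OrbMol v2 (a neural network potential). Energies are gas-phase electronic energy, counted from the starting minimum; at the start of the path the molecules lie together as a single complex.

For the height of this step, the calculation yields a barrier that comes to 6.7 kcal/mol. The blind forecast of 3.0 kcal/mol for the barrier came out 3.7 kcal/mol too low. The barrier is counted from one arrangement and conformer of the partners, and a lower one may exist.

Next come the structures themselves. The Wiberg bond orders are those of GFN2-xTB.

Of the two bonds that form, the one to O3 appears as O3-H9 at 1.04 Å at the saddle point, and in the product as O3-H9 at 1.00 Å at the end of the path. The one to O5 appears as H11-O5 at 1.30 Å in the transition state, and in the product as H11-O5 at 1.00 Å at the product end. The saddle point has O3-H9 with a bond order of 0.68 in the transition state and H11-O5 with a bond order of 0.35. Beside them stand C2-O3 with a bond order of 1.07 and O5-C4 with a bond order of 1.30. The bonds that break carry N9-H9 with a bond order of 0.17 and N11-H11 with a bond order of 0.53.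

Now the stretch of each. On the pyridone side, the optimised structures have N9-H9 measuring 1.05 Å at the path's start and N9-H9 at 1.56 Å in the transition state. The forecast of 1.25 Å for N9-H9 ended up 0.31 Å too short. On the substrate side, they have an N11-H11 length of 1.05 Å at the path's reactant end and N11-H11 at 1.21 Å at the transition state. The guess of 1.09 Å for N11-H11 turned out 0.12 Å too short. The potential was trained to match ωB97M-V/def2-TZVPD. A fit to DFT on related steps lowered the energy of the saddle point by three tenths of a kcal/mol. The electronic energies contain no zero-point energy, while a hydrogen moves in this step.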